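`CC(=O)N(C)[C:1]1=[CH:8][C@H:3]2O[C@@H:2]1[CH:9]=[CH:5]2`

Bonds to account for, C3-C8 and C2-C1, in the step as drawn: `CC(=O)N(C)[C:1]1=[CH:8][C@H:3]2O[C@@H:2]1[CH:9]=[CH:5]2>>CC(=O)N(C)[C:1]#[CH:8].o1[cH:3][cH:5][cH:9][cH:2]1`.

The step drawn here, read from left to right, is a retro-Diels-Alder loss of an alkyne from a 7-oxanorbornadiene to a furan.

The reactant, `CC(=O)N(C)[C:1]1=[CH:8][C@@H:3]2[CH:5]=[CH:9][C@H:2]1O2`, is one bicyclic molecule: a six-membered carbon ring, running C1, C8, C3, C5, C9, C2, with an oxygen bridging C2 and C3. Its two carbon-carbon double bonds are C1-C8 and C5-C9. C1 bears the one substituent, a nitrogen carrying a methyl and an acetyl group, and C8 bears a hydrogen. The bridgeheads C2 and C3 each bear a hydrogen too, and they are the molecule's two stereocentres.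

The product side has two molecules. One is `C#CN(C)C(C)=O`, a terminal alkyne with its nitrogen directly on the triple bond. The other is `[cH:9]1[cH:5][cH:3]o[cH:2]1`, unsubstituted furan, a five-membered ring of the oxygen with C3, C5, C9 and C2, and it has no stereocentre.

Two bonds break, C3-C8 and C2-C1, cutting the six-membered ring in two places. No pair of atoms that is unbonded in the reactant becomes bonded. C1-C8 rises to a triple bond. With the furan written in alternating bonds, C3-C5 and C9-C2 each rise to a double bond, and C5-C9 drops to a single bond.

The geometries, the harmonic frequencies and the energies all come from one level, B3LYP-D3(BJ)/def2-SVP in the gas phase; both reaction energies are differences between the separate, relaxed molecules of the two sides, product side less reactant side; the class is one in which one molecule becomes two.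

A correction of -3.9 kcal/mol leads from this step's reaction energy of 14.5 kcal/mol in electronic energy to 10.6 kcal/mol with zero-point energy.

The correction is a change in zero-point energy, the energy that every vibration keeps even at absolute zero: one molecule ends as two, so some vibrations have turned into free motion, and the product side holds less zero-point energy.

Leaving the class aside and counting all 8,144 computed steps in which one molecule becomes two, none larger than 24 non-hydrogen atoms, -3.8 kcal/mol is the median correction, and from -5.0 kcal/mol to -2.4 kcal/mol lie four in five; a step of an unknown class can go by this: take 3.8 kcal/mol off its electronic reaction energy, give or take 1.4 kcal/mol.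

Counting this class alone, 242 steps give a median correction of -3.8 kcal/mol, four in five between -4.4 kcal/mol and -3.0 kcal/mol; this step's own correction lies inside that range.

The class's rule gives a further step's reaction energy with zero-point energy as its electronic reaction energy less 3.8 kcal/mol, give or take 0.8 kcal/mol, as far as that range reaches from the median; it is the correction's spread that the margin measures: how accurate the reaction energy is at this level is another matter.

For this step the coarser estimate is 10.7 kcal/mol, the computed value 10.6 kcal/mol: 0.1 kcal/mol away, inside the coarser rule's margin of 1.4 kcal/mol.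

The class's rule, worked likewise: 14.5 kcal/mol less 3.8 kcal/mol gives 10.7 kcal/mol, 0.1 kcal/mol from the computed 10.6 kcal/mol, inside the class's margin of 0.8 kcal/mol; here the two rules come equally near.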